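`CC(=O)c1ccc([C@@H:6]2[CH:9]=[CH:1][CH2:2][N:5]=[N:4]2)cc1`

Look at what sits on the reacting atoms, and you will find very little there. C6 carries one hydrogen and a phenyl ring, and that phenyl ring bears an acetyl group para to C6. C2, the neighbour of N5, is a methylene with two hydrogens and no further group. N4 and N5 carry no substituent at all, and a double bond joins them. C9 and C1 each hold one hydrogen and share a double bond of their own. Here is the reaction as drawn: `CC(=O)c1ccc([C@@H:6]2[CH:9]=[CH:1][CH2:2][N:5]=[N:4]2)cc1>>CC(=O)c1ccc(/[CH:6]=[CH:9]/[CH:1]=[CH2:2])cc1.[N:5]#[N:4]`.

What kind of ring do you have on the left? Count round it and you get six members, four carbons and two nitrogens.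

What leaves it? Compare the two sides and you see the two nitrogens depart as one molecule of nitrogen, so the ring has to give up both of its carbon-nitrogen bonds. C6-N4 breaks, and C2-N5 breaks. Two bonds break here and none forms.

What becomes of the atoms left behind? You now have an open chain of four carbons, C6, C9, C1 and C2, with the phenyl ring at one end and a methylene at the other. C6-C9 rises to a double bond, C1-C2 rises to a double bond, and C9-C1 drops to a single bond. Meanwhile N5-N4 rises to a triple bond. All of these changes belong to the same step, and that step has one saddle point.

So how high is the pass? Energies are electronic, at B3LYP-D3(BJ)/def2-SVP; the barrier is counted from the minimum at the reactant end of the path; each number in a solvent rests on single points at the gas-phase geometries and is set against the gas phase; 0.5 kcal/mol or less counts as about the same. The calculation gives this step a barrier of 5.5 kcal/mol in the gas phase. The conductor-like model raises the barrier by 1.3 kcal/mol in acetonitrile and raises it by 0.7 kcal/mol in toluene. SMD raises the barrier by 1.9 kcal/mol in acetonitrile and raises it by 1.1 kcal/mol in toluene. For acetonitrile SMD leaves the barrier 0.6 kcal/mol above the conductor-like model's, the larger of the two gaps between the models. Charges are IAO charges. The labelled atoms are the ring carbons C6, C9, C1 and C2 and the ring nitrogens N4 and N5, and at them C6-N4 and C2-N5 break, C6-C9 and C1-C2 rise to double bonds, C9-C1 drops to a single bond and N5-N4 rises to a triple bond. Signs aside, the labelled atoms bear about as much charge at the transition state as at the reactant end of the path. In every 100 steps computed alike whose labelled atoms bear about as much charge, signs aside, at the transition state, acetonitrile in the conductor-like model lowers the barrier in 51, raises it in 16 and leaves it about the same in 33: this step belongs to the 16 with the higher barrier; in SMD acetonitrile raises this step's barrier.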